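Two bonds have to break in `CC(C)[C:7]1=[CH:9][C@H:2](C)[N:3]=[N:6][CH2:4]1>>CC(C)[C:7](/[CH:9]=[CH:2]/C)=[CH2:4].[N:6]#[N:3]`: C2-N3 and C4-N6. No bond forms between atoms that were unbonded, and the other four changes join atoms already bonded in the ring. C2-C9 rises to a double bond, C7-C4 rises to a double bond, and C9-C7 drops to a single bond. N6-N3, drawn as a double bond in the ring, ends as the triple bond of dinitrogen.

Read the reactant atom by atom. It is a six-membered ring, with C7, C9, C2, N3, N6 and C4 in that order. C7 carries the isopropyl group and is double-bonded to C9. C2 carries the methyl group and a hydrogen, and it is a stereocentre as drawn. N3 and N6 are the two ring nitrogens, and C4 is the methylene group that closes the ring to C7. Each of the six ring bonds therefore has a part in this step, while the isopropyl group and the methyl group keep their bonds.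

Cutting C2-N3 and C4-N6 releases the two nitrogens as one molecule, `N#N`. What remains is a run of four carbons, C4, C7, C9 and C2, with two double bonds: the diene `[CH2:4]=[C:7](/[CH:9]=[CH:2]/C)C(C)C`. C4 ends as the terminal methylene carbon, and C2 ends as an alkene carbon whose methyl group is drawn trans to C7 across C2-C9. C2 is therefore no stereocentre in the diene. The question left open by the structures is the height of the saddle point between the ring and these two products.

No structure was relaxed in a solvent: each number there rests on single points at the gas-phase geometries and is set against the gas phase; energies are electronic, at B3LYP-D3(BJ)/def2-SVP, the barrier counted from the minimum at the reactant end of the path; 0.5 kcal/mol or less counts as about the same. The calculation finds for the loss of dinitrogen a barrier of 9.5 kcal/mol in the gas phase. With the conductor-like model, acetonitrile raises the barrier by 2.0 kcal/mol; toluene raises it by 1.1 kcal/mol. With SMD, acetonitrile raises the barrier by 2.5 kcal/mol; toluene raises it by 1.4 kcal/mol. Which of the two continuum models is used, the conductor-like one or SMD, moves the barrier by no more than 0.5 kcal/mol for either solvent. The charges are IAO charges. The labelled atoms are the ring atoms as drawn, C2, N3, N6, C4, C7 and C9: at them C2-N3 and C4-N6 break, C2-C9 and C7-C4 rise to double bonds, C9-C7 drops to a single bond, and N6-N3 ends as a triple bond. At the transition state the labelled atoms bear about as much charge, signs aside, as at the reactant end of the path. Of every 100 steps computed alike whose labelled atoms bear about as much charge, signs aside, at the transition state, acetonitrile in the conductor-like model lowers the barrier in 51, leaves it about the same in 33 and raises it in 16: this step is one of the 16 with the higher barrier; in SMD acetonitrile raises this step's barrier.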